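Take the reaction as drawn, and look at the groups that sit on the reacting atoms: `COC(=O)c1cccc([C:9]#[N+:8][S-:7])c1.N#C[C:1]#[C:6]C#N>>COC(=O)c1cccc(-[c:9]2[n:8][s:7][c:6](C#N)[c:1]2C#N)c1`. The step drawn here, read from left to right, is a 1,3-dipolar cycloaddition of a nitrile sulfide to an alkyne.

What do you see on the left? You have a benzene ring with two substituents in a meta relation. One is a methyl ester group, and the other is the chain of C9, N8 and S7. C9 is bonded to the benzene ring and joined to N8 by a triple bond. N8 carries the formal positive charge, and S7, at the end of the chain, carries the formal negative charge. The ester group stands on the benzene ring away from this chain, and you find it unchanged on the right.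

And the partner? It is an alkyne in which C1 and C6 are joined by a triple bond, and each of them bears a cyano group. Both alkyne carbons carry the same group, so the two ways of joining the partners give one and the same product.

Which bonds change? C9-C1 forms, and S7-C6 forms. You can count two new bonds, and no bond breaks outright. C9-N8 is drawn as a triple bond on the left and as a ring bond on the right, and C1-C6 shows the same change of drawing.

What is new on the right? You now have a five-membered ring of C9, N8, S7, C6 and C1, with no formal charges. C9 bears the benzene ring, while C1 and C6 each bear their cyano group.

Barriers from the complex of the two partners, in electronic energy, in the gas phase, on geometries optimised at B3LYP-D3(BJ)/def2-SVP. The two molecules first bind to a complex that lies 7.8 kcal/mol below them at B3LYP-D3(BJ)/def2-SVP; from the separated molecules the saddle point stands at 1.5 kcal/mol: the barriers here count from the complex, where the climb starts. One caution: in a basis of this size each partner borrows the other's basis functions once the two are close, which lowers the complex and the transition state by a few kcal/mol against the separated molecules (basis-set superposition). This step's barrier is 9.3 kcal/mol at B3LYP-D3(BJ)/def2-SVP and 8.8 kcal/mol at B3LYP-D3(BJ)/def2-TZVP: it moves by -0.5 kcal/mol. Over 363 steps of the class, computed alike, that change has a median of +0.5 kcal/mol; its middle eight tenths run from -0.4 kcal/mol to +1.0 kcal/mol: this step lies under the lower end of that span. Between B3LYP-D3(BJ)/def2-SVP and B3LYP-D3(BJ)/def2-TZVP the class's median move is small, +0.5 kcal/mol: on a next step of this class computed alike it is the allowance that counts: 0.9 kcal/mol around the barrier at B3LYP-D3(BJ)/def2-SVP with the median added, as in eight of ten or more of these steps. For this step the sum is 9.8 kcal/mol and the barrier at B3LYP-D3(BJ)/def2-TZVP 8.8 kcal/mol: 1.0 kcal/mol apart, outside the allowance; taken as it is, the barrier at B3LYP-D3(BJ)/def2-SVP misses that at B3LYP-D3(BJ)/def2-TZVP by 0.5 kcal/mol; this step is one of the 363 steps counted.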